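`C[C@@H:7]1[CH2:8][C@@H:2]2[CH:9]=[CH:4][C@H:5]1[CH:10]=[CH:3]2>>C[CH:7]=[CH2:8].[cH:2]1[cH:9][cH:4][cH:5][cH:10][cH:3]1`

`COC(=O)[C@H:7]1[CH2:8][C@@H:2]2[CH:9]=[CH:4][C@H:5]1[CH:10]=[CH:3]2>>COC(=O)[CH:7]=[CH2:8].[cH:2]1[cH:9][cH:4][cH:5][cH:10][cH:3]1`

Each of the two reactions drawn here, read from left to right, is a retro-Diels-Alder loss of an alkene from a bicyclooctadiene to an arene.

Both reactions share one carbon skeleton and one set of bond changes. Each reactant has the bridgeheads C2 and C5, joined by three bridges: the alkene unit C9-C4, the alkene unit C10-C3 and the saturated unit C7-C8, in which C8 is a methylene carbon. Two bonds break, C2-C8 and C5-C7, and these are the bonds that tie the saturated bridge to the bridgeheads. No pair of atoms that stands apart in a reactant ends up bonded in a product. C7-C8 rises to a double bond. C2-C9, C2-C3, C4-C5 and C5-C10, single in the reactants, gain double-bond character, and C9-C4 and C10-C3, double in the reactants, become bonds of the arene ring. The atoms C2, C9, C4, C5, C10 and C3 leave as benzene. The one change lies on C7, an end of the breaking bond C5-C7: the methyl member carries a methyl group there, the methoxycarbonyl member a methoxycarbonyl group, bonded to C7 through its carbonyl carbon. The alkene product keeps that group, as propene from the methyl member and as methyl acrylate from the methoxycarbonyl member.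

Every barrier below is an electronic energy in the gas phase; the geometries come from B3LYP-D3(BJ)/def2-SVP for both levels; gaps of 1.0 kcal/mol or less are left uncalled; either member's barrier starts from the reactant at its lowest located minimum.

For the methyl member the barrier at M06-2X/def2-TZVP is 32.2 kcal/mol, for the methoxycarbonyl member it is 26.7 kcal/mol: the two lie 5.5 kcal/mol apart, and the methoxycarbonyl member has the lower barrier.

At ωB97M-V/def2-TZVP the calculation gives 35.5 kcal/mol for the methyl member and 30.0 kcal/mol for the methoxycarbonyl member, a gap of 5.5 kcal/mol with the methoxycarbonyl member as the lower.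

The methyl member's barrier moves by +3.3 kcal/mol from M06-2X/def2-TZVP to ωB97M-V/def2-TZVP, the methoxycarbonyl member's by +3.3 kcal/mol: taken as the methoxycarbonyl member's barrier less the methyl member's, the gap is -5.5 kcal/mol before the change and after, the same to the tenth.

Across 86 counted pairs of 83 reactions in this class, a gap moves by 0.1 kcal/mol in the median where a barrier moves by 3.2 kcal/mol (sizes alone), and by 0.3 kcal/mol or less in eight pairs of ten; among the 38 pairs with a called gap at M06-2X/def2-TZVP the order is the same at ωB97M-V/def2-TZVP for 35, the other way round for none and too close to call for 3; this pair is one of those counted.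

With a further pair of the class in view, what the gap is at M06-2X/def2-TZVP serves as the estimate at ωB97M-V/def2-TZVP, and eight of ten stay within 0.3 kcal/mol of that; a barrier by itself moves by 3.2 kcal/mol in the median, at least twice as far as a gap (0.1 kcal/mol); the 0.3 kcal/mol comes from the spread of the gaps' moves and says nothing of the error of either level.

This pair's gap moves by 0.0 kcal/mol, within the allowance of 0.3 kcal/mol; the pair's order holds: the methoxycarbonyl member has the lower barrier at M06-2X/def2-TZVP and at ωB97M-V/def2-TZVP.

How often such an estimate holds was counted on some computed cases of the class; for further cases it may hold less often.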